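How does this bicycle give up its nitrogen bridge, and how high is the climb on the way?

Let us take it slowly and read the groups off the drawing first: `COC(=O)[C@@H]1C[C@@H:2]2[CH:7]=[N:4][C@@:3]1(C)[N:6]=[N:9]2>>COC(=O)[C@@H]1C[CH:2]=[CH:7][N:4]=[C:3]1C.[N:9]#[N:6]`. C3 carries a methyl group and is bonded to N4 and N6. The ester group stands on the carbon next to C3. C2 carries one hydrogen and is bonded to N9, to C7 and to a methylene carbon. C7 and N4 are joined by a double bond on the left, and N6 and N9 are joined by a double bond too. Between the bridgeheads C2 and C3 run three bridges of two atoms each: C7 with N4, N9 with N6, and the methylene carbon with the carbon that holds the ester group. The ring on the right has six atoms.

The step drawn here, read from left to right, is a retro-Diels-Alder loss of dinitrogen from the bicyclic adduct of an azine and an alkene.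

Now count what must change. Two bonds break, C3-N6 and N9-C2, and the nitrogen bridge hangs on exactly these two. C3-N4 rises to a double bond. C2-C7 rises to a double bond. C7-N4 drops to a single bond. N6-N9 ends as a triple bond.

What might one expect from these structures alone? The forecaster reasoned that the loss of dinitrogen should run strongly downhill because dinitrogen would be so stable a leaving group. The forecaster concluded that the transition state should come before the midpoint of the path. Both carbon-nitrogen bonds would be stretched there and short of broken.

The two bridgeheads were not expected to behave alike. The forecaster argued that radical or cationic character at C3 should be eased by the methyl group and by the lone pair of N4. A partial radical at C2 was expected to gain help from the neighbouring imine as well. The forecaster judged that the bond at the more substituted C3 should be the weaker one and should give way first. N9-C2 would then follow within the same event. The forecaster pictured a single saddle with no intermediate and no second stage, so the path would be concerted but asynchronous.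

The forecaster reasoned that two strong carbon-nitrogen bonds would have to stretch against only partial compensation at the transition state. The forecaster thought that the conjugated ring on the right should lower the cost.

Now we walk along the path, and two questions will carry us. Where does the transition state lie, and do the two bonds change together or one after the other? Energies are given in electronic energy at B3LYP-D3(BJ)/def2-SVP in the gas phase, unless something else is named, and a barrier is counted from the minimum at the reactant end of the path. By bond order is meant the Wiberg bond order in the IAO basis.

The transition state comes at 27% of the stretch of the path in which the bonds change. The blind forecast that the transition state would be early holds: judged by how far the bond changes have come, the transition state is early.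

Watch the two carbon-nitrogen bonds to the nitrogen bridge at that saddle point: at 27% of the stretch of the path in which the bonds change the electronic energy at B3LYP-D3(BJ)/def2-SVP in the gas phase is 7.2 kcal/mol above the minimum at the reactant end of the path, with C3-N6 at 1.82 Å (bond order 0.56), N9-C2 at 1.83 Å (0.58).

The calculation finds a 7.2 kcal/mol barrier in electronic energy above the minimum at the reactant end of the path at B3LYP-D3(BJ)/def2-SVP in the gas phase. Beside it stands a 10.7 kcal/mol barrier in electronic energy above the minimum at the reactant end of the path at ωB97M-V/def2-TZVP//B3LYP-D3(BJ)/def2-SVP in the gas phase.

Now the height. The blind forecast of 33.0 kcal/mol for the barrier in electronic energy above the minimum at the reactant end of the path at B3LYP-D3(BJ)/def2-SVP in the gas phase was 25.8 kcal/mol too high.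

Next comes the sequence of the two breaking bonds. C3-N6 reaches half of its change at 34% of the stretch of the path in which the bonds change, and N9-C2 reaches half of its change at 34% of that stretch. C3-N6 and N9-C2 are about equally far along at the transition state. The blind forecast that C3-N6 would change before N9-C2 along the path does not hold: along the path N9-C2 and C3-N6 change together.

The forecast that the path would run in one stage holds: the path has a single stage.

Now look once more at C3-N6 and N9-C2 at the next point: at 98% of the stretch of the path in which the bonds change the electronic energy at B3LYP-D3(BJ)/def2-SVP in the gas phase is 21.5 kcal/mol below the minimum at the reactant end of the path, with C3-N6 at 2.44 Å (bond order 0.05), N9-C2 at 2.55 Å (0.05).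

At 98% of that stretch the path is not yet at its end: the energy there lies 13.1 kcal/mol above the minimum at the product end of the path.

The step has a reaction energy of -34.6 kcal/mol in electronic energy between the minima at the two ends of the path at B3LYP-D3(BJ)/def2-SVP in the gas phase.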